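`C/[C:1](=[N:9]\C1CC1)[N-:6][N+:8]#[C:5]c1cccc(F)c1`

What does one group on C5 do to the barrier of this ring closure?

Two open chains close to a ring here. The 3-fluorophenyl member runs as `C/[C:1](=[N:9]\C1CC1)[N-:6][N+:8]#[C:5]c1cccc(F)c1>>C[c:1]1[n:9](C2CC2)[c:5](-c2cccc(F)c2)[n:8][n:6]1`. The cyclopropyl member runs as `C/[C:1](=[N:9]\C1CC1)[N-:6][N+:8]#[C:5]C1CC1>>C[c:1]1[n:9](C2CC2)[c:5](C2CC2)[n:8][n:6]1`. Each chain carries a formal negative charge on N6 and a formal positive charge on N8, and C5 is drawn triply bonded to N8. C1 is drawn doubly bonded to N9 and singly bonded to N6. The one bond that forms is C5-N9, and it closes the ring. A methyl group on C1 and a cyclopropyl group on N9 stand in both members.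

Where does the change sit? The group that differs stands on C5 itself, one of the two atoms joined by the new bond. Everything else in the two chains is identical. That leaves three things open. Does the barrier differ? Does the new bond stand at a different stage at the transition state? Does the step end at a different energy?

How high is the barrier in each member? Here the level is ωB97M-V/def2-TZVP//B3LYP-D3(BJ)/def2-SVP in the gas phase, energies are told in electronic energy and a barrier is measured from the reactant at its lowest located minimum, save where something else is named. Across the pair, going from the cyclopropyl member to the 3-fluorophenyl member raises the barrier in electronic energy above the reactant at its lowest located minimum at ωB97M-V/def2-TZVP//B3LYP-D3(BJ)/def2-SVP in the gas phase by 1.4 kcal/mol, from 2.8 kcal/mol to 4.2 kcal/mol.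

Now the transition states, one for each member. Where on the path does each stand? The transition state is early in both members.

The bond to ask about is C5-N9, made by the atom that bears the varied group. How far has it come in each member? By bond order is meant the Wiberg bond order in the IAO basis, at B3LYP-D3(BJ)/def2-SVP. In these terms, the share of its change in bond order that C5-N9 has made at the transition state of the cyclopropyl member, 11%, and that at the transition state of the 3-fluorophenyl member, 14%, are about the same.

Where does the step end? Both products are rings with the varied group still on C5 and the cyclopropyl group still on N9. The reaction energy in electronic energy between the reactant and the product, each at its lowest located minimum at ωB97M-V/def2-TZVP//B3LYP-D3(BJ)/def2-SVP in the gas phase for the cyclopropyl member, -63.2 kcal/mol, and that for the 3-fluorophenyl member, -62.9 kcal/mol, are about the same.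

One question remains: how do the two barriers compare when the energy comes from the calculation that gave the geometries? The barrier in electronic energy above the reactant at its lowest located minimum at B3LYP-D3(BJ)/def2-SVP in the gas phase for the cyclopropyl member, 4.5 kcal/mol, and that for the 3-fluorophenyl member, 4.9 kcal/mol, are about the same.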